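Which bonds change in this step, what does its transition state look like, and how high is its barrier? In the reaction as drawn, `COc1cccc(OC)c1/[CH:2]=[CH:5]/C(=O)c1ccc(C)o1.C1[CH:8]=[CH:9][CH:1]=[CH:4]1.FC(F)(F)c1cc(NC(=S)NC2CCCCC2)cc(C(F)(F)F)c1>>COc1cccc(OC)c1[C@@H:2]1[C@@H:5](C(=O)c2ccc(C)o2)[C@@H:4]2C[C@H:8]1[CH:9]=[CH:1]2.FC(F)(F)c1cc(NC(=S)NC2CCCCC2)cc(C(F)(F)F)c1`, C2 carries an aryl ring with a methoxy group on each position beside the link, and C5 carries the carbonyl group, whose other side bears a methyl-substituted furan ring. C8 and C4 are the diene termini, each bonded to the methylene carbon of the five-membered ring. The aryl cyclohexyl thiourea appears unchanged on both sides of the arrow. C2-C8 and C5-C4 form; C2-C5, C8-C9 and C1-C4 each drop to a single bond, and C9-C1 rises to a double bond.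

In kind, the step is a Diels-Alder reaction of an unsaturated carbonyl compound with a thiourea beside it.

The forecaster had the structures, the changing bonds, the method and what was asked, but no number. The forecaster expected the carbonyl group to make C2 the electrophilic end. It reasoned that C2-C8 should therefore run ahead of C5-C4. The forecaster thought that binding of the thiourea at the carbonyl oxygen should widen that gap. The forecaster argued that the two methoxy groups would make the aryl ring electron rich and reduce the electrophilicity of C2. The forecaster concluded that the step would stay asynchronous in the same direction, with a somewhat reduced gap and C2-C8 the shorter bond. For the barrier, cyclopentadiene was thought to be a reactive diene, and the forecaster expected the thiourea to activate the acceptor. The forecaster reasoned that the aryl substituent on C2 and the lost conjugation of the enone with that ring would oppose these effects. OrbMol v2 (a neural network potential) gave both energies and geometries. The potential was fitted to ωB97M-V with def2-TZVPD. Geometries and energies both include a correction from a small network trained on related steps at the potential's target DFT level.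

The optimised transition state shows C2-C8 measuring 2.04 Å and C5-C4 at 2.39 Å in the transition state. On the bond to C2, the guess of 2.10 Å for C2-C8 turned out 0.06 Å too long. The forecast of 2.50 Å for C5-C4 lay 0.11 Å too long. For comparison, the formed bonds measure a C2-C8 distance of 1.57 Å at the path's end and a C5-C4 distance of 1.58 Å at the end of the path.

GFN2-xTB yielded the bond orders, of Wiberg's kind. The forming bonds carry C2-C8 with a bond order of 0.40 in the transition structure and C5-C4 with a bond order of 0.21. The alkene bond of the substrate appears as C2-C5 with a bond order of 1.36. The diene ring shows C8-C9 with a bond order of 1.41, C9-C1 with a bond order of 1.39 and C1-C4 with a bond order of 1.51.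

The remaining question is the energy. In what follows, counting starts at the minimum on the reactant side, in gas-phase electronic energy; at the start of the path the molecules form a single complex. The step has to overcome an 18.2 kcal/mol barrier. The blind guess of 17.0 kcal/mol for the barrier ended up 1.2 kcal/mol too low. The step closes with a reaction energy that comes to -16.8 kcal/mol between the minima at either end, the products lying together as one complex. The barrier is counted from one arrangement and conformer of the partners, and a lower one is not ruled out. Not drawn is a hydrogen bond at all three points, from a hydrogen on nitrogen of the aryl cyclohexyl thiourea to a carbonyl oxygen. The drawing leaves out a hydrogen bond from another hydrogen on nitrogen of the aryl cyclohexyl thiourea to a carbonyl oxygen, present at all three points. The carbonyl group on the alkene lies under the diene (endo), and the other approach is not told here.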